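Groups on and next to the reacting atoms, straight off the drawing: `C[N+:9](=[CH2:3])[N-:4]C(=O)C(F)(F)F.N#CC[C:8]#[CH:1]>>C[N:9]1[CH2:3][C:8](CC#N)=[CH:1][N:4]1C(=O)C(F)(F)F`. As drawn, from left to right, this step is a 1,3-dipolar cycloaddition of an azomethine imine to an alkyne. The azomethine imine `[CH2:3]=[N+:9](C)[N-:4]C(=O)C(F)(F)F` offers a chain of three atoms: C3, a methylene end, is double-bonded to N9, and N9 is bonded to N4. N9 carries a methyl group and the formal positive charge. N4 carries the formal negative charge and a trifluoroacetyl group, with the carbonyl carbon bonded directly to N4 and the trifluoromethyl group one atom further out. The alkyne `[CH:1]#[C:8]CC#N` is terminal: C1 bears one hydrogen, and C8 bears a cyanomethyl group, a methylene carbon with the cyano group on it. On the right stands one neutral molecule, `C[N:9]1[CH2:3][C:8](CC#N)=[CH:1][N:4]1C(=O)C(F)(F)F`. Its ring has five members, two of them nitrogens bonded to each other. New on the product side are C3-C8 and N4-C1. C3-N9 drops to a single bond. C8-C1 drops to a double bond. The formal charges on N9 and N4 are absent on the product side. The drawing pairs the ends this way: the acylated N4 goes with C1, the carbon with the hydrogen, and the methylene end C3 goes with C8, the carbon with the side chain. By reaction energy is meant the difference between the separate, relaxed molecules of the two sides; the comparison is of electronic energies in the gas phase; one set of geometries, optimised at B3LYP-D3(BJ)/def2-SVP, serves both levels. At M06-2X/def2-TZVP this step's reaction energy is -57.5 kcal/mol; at ωB97M-V/def2-TZVP it is -60.2 kcal/mol: a shift of -2.7 kcal/mol. Over 137 counted steps of this class, the same change of level shifts the reaction energy by -3.2 kcal/mol in the median, by -4.0 kcal/mol to -2.5 kcal/mol in eight of ten; among those counted, this step lies inside that span. For a further step in this class, the estimate of the reaction energy at ωB97M-V/def2-TZVP is the value at M06-2X/def2-TZVP less 3.2 kcal/mol, give or take 0.8 kcal/mol (how far that span reaches from its median); that margin is on the change of level alone. For this step the rule yields -57.5 kcal/mol less 3.2 kcal/mol, that is -60.7 kcal/mol; the value computed at ωB97M-V/def2-TZVP is -60.2 kcal/mol, a gap of 0.5 kcal/mol, inside the margin.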